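The step as drawn is `c1c(C(=O)N(c2c(NC(=O)c3ccc(cc3)C(C)(C)C)cc(NS(=O)(=O)C)c[c:7]2)C[CH:5]=[CH2:4])ccc(OC)c1>>c1c(ccc(C(=O)Nc2cc(NS(C)(=O)=O)c[c:7]3c2N(C[C@H:5]3[CH2:4])C(=O)c2ccc(cc2)OC)c1)C(C)(C)C`. In the reactant, C7 is an aryl ring carbon that carries the unpaired electron, and it stands beside the ring carbon bearing the amide nitrogen. That nitrogen also carries the allyl group, in which the internal carbon C5 is double-bonded to the terminal carbon C4. The same ring bears a methanesulfonamide group and a benzamide group, on carbons that are not adjacent to C7. As drawn, the step is an attack of an aryl radical on an allyl group that makes a five-membered ring. The bond C5-C7 forms, C4-C5 turns into a single bond, and the product carries its unpaired electron on C4.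

From the structures one would expect a very reactive radical, with its unpaired electron in a high-energy in-plane orbital. The forecaster reasoned that trading an alkene pi bond for a strong carbon-carbon sigma bond should release much energy. It reasoned that this should give an early transition state, a small barrier and a long C5-C7 distance. The forecaster judged that an imperfectly arranged reactant should push its estimate up somewhat. It reasoned that a reference method prone to slightly high radical addition barriers should do the same.

Now the transition state. The calculated structure has C5-C7 at 2.29 Å at the saddle, beside C4-C5 measuring 1.35 Å in the transition structure. The guess of 2.32 Å for C5-C7 is 0.03 Å longer than the calculated value. For comparison, the reactant has C4-C5 measuring 1.32 Å at the reactant end. The product has C5-C7 measuring 1.52 Å at the end of the path and a C4-C5 distance of 1.48 Å at the product end.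

Next come the energies, and gas-phase free energy (low modes treated after Grimme, 1 atm and 298 K) is meant, counted from the starting minimum. OrbMol v2 (a neural network potential) provided the geometries and energies. How high is the step? The calculation finds a barrier of 3.9 kcal/mol. The blind guess of 6.0 kcal/mol for the barrier lies 2.1 kcal/mol over the calculated value. The closure comes with a -32.2 kcal/mol reaction energy, from the first minimum to the last. The path was traced from one initial conformer. The potential aims to copy ωB97M-V in def2-TZVPD.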